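How high is the barrier when three partners have to meet at one saddle point?

The reaction as drawn is `C1(C(=O)C[C@H]2[C@]1([OH:7])[C@H](CC2)CO)=C.c1n(C)c[n+:1]([C:3](=O)C)c1.[O-:8][C:2](=O)C>>[C@H]1(CO)CC[C@H]2CC(C([C@@]12[O:7][C:3](=O)C)=C)=O.[OH:8][C:2](C)=O.Cn1cc[n:1]c1`.

In kind, the step is an acyl transfer from an acyl imidazolium ion to an alcohol, with a carboxylate taking the proton.

Which bonds differ between the two sides of the drawing? O7-C3 and H7-O8 form, while C3-N1 and O7-H7 break.

What stands around those atoms? The substrate is built from two five-membered rings that share one bond. It bears two hydroxyl groups. The one with O7 stands on a ring-fusion carbon that carries no hydrogen, and the other sits on a side-chain methylene group and is untouched in the drawing. Next to the carbon bearing O7 lies the ring carbon with the exocyclic methylene group, and that ring carbon is joined to the ketone carbonyl. In the acetyl methylimidazolium, C3 bears a methyl group and a carbonyl oxygen besides N1, and the ring carries the formal positive charge. In the acetate, the formal negative charge stands on O8, which is bonded to C2.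

At the saddle point, how long are the two bonds at C3? For the bond to the ring nitrogen, the calculation places C3-N1 at 1.45 Å at the path's start and C3-N1 at 1.51 Å in the transition structure. For the bond to the alcohol oxygen, it has O7-C3 measuring 1.97 Å in the transition state and O7-C3 at 1.36 Å at the product end of the path.

And what of the two bonds at H7? On the alcohol side, the optimised structures have O7-H7 measuring 1.00 Å at the path's reactant end and O7-H7 at 1.27 Å at the saddle point. On the acetate side, they have H7-O8 measuring 1.15 Å at the saddle point and H7-O8 at 0.98 Å at the path's end.

How much bonding do these distances carry at the transition state? In what follows, Wiberg bond orders are those of GFN2-xTB. Around C3 there is an O7-C3 bond order of 0.32 in the transition structure beside a C3-N1 bond order of 0.83. Around H7 there is an O7-H7 bond order of 0.31 beside an H7-O8 bond order of 0.50. Inside the acetate, the computed structure has a C2-O8 bond order of 1.32.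

What does this arrangement cost? For the energies, barriers are counted from the starting minimum, as gas-phase electronic energy; at the reactant end the molecules form one complex. A neural network potential named OrbMol v2 gave both geometries and energies. The potential was built to copy ωB97M-V/def2-TZVPD. Every electronic energy includes a correction from a small network taught on similar steps at the potential's target DFT level. The calculation gives this step a barrier of 13.9 kcal/mol. The barrier counts from a single arrangement and conformer of the partners, and a lower one is not ruled out.

Where does the step come out? Its products come with a -11.8 kcal/mol reaction energy, from one end of the path to the other, the products lying together as one complex. Zero-point energy is missing from the electronic energies, while a hydrogen moves in this step. At the end of this path the imidazole has left the carbon; a shallow tetrahedral adduct on the way is not ruled out at the reference level.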